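Exam question: for the step `c1ccc([N-:4][N+:1]#[CH:7])cc1.CCO[C:8]#[CH:2]>>CCO[c:8]1[n:4](-c2ccccc2)[n:1][cH:7][cH:2]1`, how high is the barrier, how long are the forming bonds C7-C2 and N4-C8 at the transition state, and how far has the step come there?

The forecaster thought that closing the new ring should supply a strong driving force, and that the transition state should therefore come before much bonding had developed. The step drawn here, read from left to right, is a 1,3-dipolar cycloaddition of a nitrile imine to an alkyne. Partner A is `[CH:7]#[N+:1][N-:4]c1ccccc1`, which bears N1, N4 and C7, and partner B is `[CH:2]#[C:8]OCC`, which bears C2 and C8. Partner A has a hydrogen on C7 and the phenyl group on N4, with N1 between them. Partner B has the ethoxy group on C8 and a hydrogen on C2, and C2-C8 is drawn as a triple bond. The new bonds are C7-C2 and N4-C8, and they close a five-membered ring of N1, N4, C8, C2 and C7.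

The forecaster reasoned that the oxygen lone pair should push electron density onto C2, and that C2 should then be the nucleophilic end of partner B, with C8 as the electrophilic end. It reasoned that C7 should be the electrophilic site of partner A, and that N4 should be the nucleophilic one. The forecaster concluded that this pairing should be matched, and that the C7-C2 contact should carry the main donor-acceptor interaction. The forecaster expected C7-C2 to be the shorter of the two forming bonds at the transition state. It thought that the phenyl group on N4 and the ethoxy group on C8 should also keep N4-C8 long. The forecaster argued that the polarity match should bring the barrier below that of an unpolarized pair. It assumed a start from a bound complex, with part of the entropic penalty already paid. Long forming bonds and a strong driving force should then mean an early transition state.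

The frontier orbitals open the calculated side of the answer: partner A has the HOMO of partner A at -5.9 eV at B3LYP-D3(BJ)/def2-SVP and the LUMO of partner A at -1.5 eV at B3LYP-D3(BJ)/def2-SVP. Partner B has the HOMO of partner B at -6.5 eV at B3LYP-D3(BJ)/def2-SVP and the LUMO of partner B at 1.3 eV at B3LYP-D3(BJ)/def2-SVP. The gap from the HOMO of partner A to the LUMO of partner B at B3LYP-D3(BJ)/def2-SVP, 7.2 eV, is larger than the gap from the HOMO of partner B to the LUMO of partner A at B3LYP-D3(BJ)/def2-SVP, 5.1 eV.

The optimised transition state has a C7-C2 distance of 2.35 Å at the transition state; the forecast of 2.15 Å for C7-C2 came out 0.20 Å too short. At the nitrogen end of the new ring the calculation has an N4-C8 distance of 2.49 Å. The forecast of 2.55 Å for N4-C8 came out 0.06 Å too long, which counts as a hit. The product end of the path has a C7-C2 distance of 1.42 Å at the product end of the path and an N4-C8 distance of 1.37 Å.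

How far has the step come at the saddle point? The bond orders are of Wiberg's kind, in the IAO basis and the charges are IAO charges, at B3LYP-D3(BJ)/def2-SVP. The new contacts appear with C7-C2 with a bond order of 0.23 at the transition state and N4-C8 with a bond order of 0.14. Inside the partners the calculation has N1-N4 with a bond order of 1.41, C7-N1 with a bond order of 2.15 and C2-C8 with a bond order of 2.53. C7-C2 stands at 17% of its change in bond order, and N4-C8 stands at 11% of its change in bond order. The two forming bonds have made 14% of their change in bond order on average, and the blind forecast that the transition state would be early holds: the transition state is early.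

The energies remain. What follows is free energy (low modes after Grimme, 1 atm) at ωB97M-V/def2-TZVP on geometries from B3LYP-D3(BJ)/def2-SVP in the gas phase, with each barrier counted from the complex of the two partners, wherever nothing else is named. For the energy of the transition state, the 10.6 kcal/mol of electronic energy to distort partner A, the 5.3 kcal/mol of electronic energy to distort partner B and the electronic interaction energy of -11.5 kcal/mol between them add up to the barrier of 4.4 kcal/mol in electronic energy above the separated molecules at B3LYP-D3(BJ)/def2-SVP in the gas phase. The electronic distortion energy of partner A at B3LYP-D3(BJ)/def2-SVP in the gas phase, 10.6 kcal/mol, is larger than that of partner B, 5.3 kcal/mol. Over the whole path the step has a -104.0 kcal/mol reaction energy at ωB97M-V/def2-TZVP//B3LYP-D3(BJ)/def2-SVP in the gas phase, in free energy (low modes after Grimme, 1 atm), between the minima at the two ends of the path. The climb comes out as a barrier of 14.0 kcal/mol at ωB97M-V/def2-TZVP//B3LYP-D3(BJ)/def2-SVP in the gas phase, in free energy (low modes after Grimme, 1 atm), above the complex of the two partners. The blind forecast of 14.0 kcal/mol for the barrier in free energy (low modes after Grimme, 1 atm) above the complex of the two partners at ωB97M-V/def2-TZVP//B3LYP-D3(BJ)/def2-SVP in the gas phase came out exactly right, which counts as a hit.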